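In `COc1ccccc1S[C:1]([O:7][CH2:2][CH:6]=[CH2:9])=[S:3]>>COc1ccccc1S[C:1](=[O:7])[S:3][CH2:9][CH:6]=[CH2:2]`, S3-C9 has to be made and O7-C2 has to be broken. As drawn, from left to right, this step is a [3,3] rearrangement of an O-allylic thiono compound to the S-allylic thiolo compound, drawn as one step. The reactant `[CH2:9]=[CH:6][CH2:2][O:7][C:1](=[S:3])Sc1ccccc1OC` has C1 as the carbon that bears three heteroatoms: O7 by a single bond, S3 by a double bond, and an unlabelled sulfur by a single bond. That unlabelled sulfur links C1 to a benzene ring, and the ring carbon next to the one bearing sulfur carries a methoxy group. O7 carries the allyl chain: the methylene carbon C2 is joined to the methine carbon C6, which is joined by a double bond to the terminal methylene carbon C9. The chain is attached to O7 through C2 in the reactant and to S3 through C9 in the product `[CH2:2]=[CH:6][CH2:9][S:3][C:1](=[O:7])Sc1ccccc1OC`, at its opposite end. In that product, C1 bears O7 as a carbonyl oxygen, and it also bears two sulfur atoms, S3 and the one that carries the benzene ring. C2 is now the terminal methylene carbon of the chain. Around C1, C1-O7 rises to a double bond and S3-C1 drops to a single bond. In the chain, C2-C6 rises to a double bond and C6-C9 drops to a single bond. At the saddle point the reacting atoms form a ring of six atoms in a chair shape. The level is B3LYP-D3(BJ)/def2-SVP throughout, and the kind of energy is electronic; the geometries are those optimised in the gas phase, and a solvent model enters by single-point energies on them; a barrier is counted from the reactant at its lowest located minimum. This step's barrier is 24.5 kcal/mol in the gas phase and 23.3 kcal/mol in a conductor-like polarizable continuum model of toluene: a change of -1.2 kcal/mol. Across the 367 steps counted in this class, the shift of the barrier has -0.9 kcal/mol as its median and -1.3 kcal/mol to -0.3 kcal/mol as the span of eight in ten; this step is one of the counted; it lies within that span. For a further step that belongs to this class, the barrier in the conductor-like model of toluene is estimated as the one in the gas phase less 0.9 kcal/mol, in most cases within 0.6 kcal/mol (so far does the span reach from its median); the margin takes up the spread of the shift: how near a continuum model comes to a real solvent is another matter; the margin of this class is larger than half of its median shift (0.6 kcal/mol against 0.9 kcal/mol): in eight of ten counted steps the barrier shifts the same way, by -1.3 kcal/mol at one end and -0.3 kcal/mol at the other. With this step's own numbers the rule reads 24.5 kcal/mol less 0.9 kcal/mol, or 23.6 kcal/mol; the calculation in the conductor-like model of toluene gives 23.3 kcal/mol, a distance of 0.3 kcal/mol, inside the margin; had nothing been taken off, 1.2 kcal/mol would lie between the two.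

How often such an estimate holds was counted on some computed cases of the class; for further cases it may hold less often.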